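Groups at the reacting atoms, as drawn: hydrogens alone on both ends of the ylide, a methyl group and an amide nitrogen on one alkene carbon, two hydrogens on the other: `[CH:7]#[N+:8][CH2-:1].CC(=O)N(C)[C:5](C)=[CH2:6]>>CC(=O)N(C)[C@:5]1(C)[CH:7]=[N:8][CH2:1][CH2:6]1`. As drawn, from left to right, this step is a 1,3-dipolar cycloaddition of a nitrile ylide to an alkene. The ylide is a chain of three heavy atoms: C7 carries one hydrogen, N8 the formal plus charge, and C1 two hydrogens and the formal minus charge. The alkene has its double bond between C5 and C6. C5 bears the methyl group and the amide nitrogen, and that nitrogen also carries a methyl group and an acetyl group. C6 is a methylene end. The product is a neutral molecule with a five-membered ring, one nitrogen among its ring atoms. Round the ring stand C5, C7, N8, C1, C6. Two bonds form: C7-C5 and C1-C6, each a new bond from a ylide carbon to an alkene carbon. C5-C6 drops to a single bond. No pair of bonded atoms comes apart. The triple bond of the ylide appears in the product as the ring's double bond, between C7 and N8. C5 now has four different neighbours and is drawn with one defined configuration.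

Each reaction energy is taken between the separate, relaxed molecules of the two sides; all energies are electronic energies in the gas phase; the two levels differ in how the energy is computed, not in the structures: the geometries are those of B3LYP-D3(BJ)/def2-SVP. From B3LYP-D3(BJ)/def2-SVP to ωB97M-V/def2-TZVP this step's reaction energy goes from -64.3 kcal/mol to -71.2 kcal/mol: a shift of -6.9 kcal/mol. Among the 262 steps counted for this class, the median shift is -6.6 kcal/mol and eight of ten fall between -7.9 kcal/mol and -5.8 kcal/mol; this step is among those counted and lies inside that span. On a further step of the class, its reaction energy at B3LYP-D3(BJ)/def2-SVP less 6.6 kcal/mol stands for the one at ωB97M-V/def2-TZVP, with a margin of 1.3 kcal/mol, as far as that span reaches from the median; the margin tells how well the one level can stand in for the other in this class, not how accurate either is. For this step the rule yields -64.3 kcal/mol less 6.6 kcal/mol, that is -70.9 kcal/mol; the calculation at ωB97M-V/def2-TZVP has -71.2 kcal/mol, 0.3 kcal/mol away, inside the margin.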